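Which bonds change in the step below, and where does the step stand in its class?

The drawing `O=[C:9]1[C@H:3]2[CH:4]=[CH:1][C@@:2](C(F)(F)F)([O:10]1)[C:11](C(F)(F)F)=[CH:8]2>>O=[C:9]=[O:10].FC(F)(F)[c:2]1[cH:1][cH:4][cH:3][cH:8][c:11]1C(F)(F)F` puts a trifluoromethyl group on C2, a bridgehead carbon that also carries the ring oxygen O10, and a second trifluoromethyl group on its neighbour C11. The other reacting carbon, C3, is the second bridgehead: it bears one hydrogen and is bonded to the carbonyl carbon C9.

The step drawn here, read from left to right, is a retro-Diels-Alder loss of carbon dioxide from the bicyclic adduct of a 2-pyrone and an alkyne.

Three bridges join C2 and C3 in the reactant: C1 and C4, with a double bond between them; C11 and C8, with a double bond between them; and the link of O10 and C9, where C9 also carries a doubly bonded oxygen outside the rings. Any two of these bridges, with the bridgeheads, close a six-membered ring.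

Two molecules stand on the product side. One is carbon dioxide, made up of C9, O10 and the carbonyl oxygen. The other is a benzene ring of the six carbons C2, C1, C4, C3, C8 and C11, with the two trifluoromethyl groups on the neighbours C2 and C11 and one hydrogen on each of the other four carbons.

Two bonds are gone: C3-C9 breaks and C2-O10 breaks. These are the two ties of the oxygen-bearing bridge to the bridgeheads. No new bond links two atoms that were apart in the reactant. O10-C9 rises to a double bond. C3-C4, C3-C8, C1-C2 and C2-C11 gain double-bond character, and C4-C1 and C8-C11, drawn double in the reactant, are bonds of the benzene ring on the product side.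

The geometries come from B3LYP-D3(BJ)/def2-SVP and stay the same at both levels; reaction energies are differences between the separate, relaxed molecules of the two sides; the comparison is of electronic energies in the gas phase.

This step's reaction energy is -49.9 kcal/mol at B3LYP-D3(BJ)/def2-SVP and -55.7 kcal/mol at B3LYP-D3(BJ)/def2-TZVP: a shift of -5.8 kcal/mol.

In this class, with 367 steps counted, the median shift is -5.2 kcal/mol and eight of ten fall between -6.1 kcal/mol and -4.8 kcal/mol; this step, one of those counted, lies inside that span.

On a further step of the class, the estimate of the reaction energy at B3LYP-D3(BJ)/def2-TZVP is the value at B3LYP-D3(BJ)/def2-SVP less 5.2 kcal/mol, usually to within 0.9 kcal/mol, that span's farthest reach from its median; that margin is on the change of level alone.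

On this step: -49.9 kcal/mol less 5.2 kcal/mol gives -55.1 kcal/mol; at B3LYP-D3(BJ)/def2-TZVP the calculation gives -55.7 kcal/mol, a gap of 0.6 kcal/mol, inside the margin.

How often such an estimate holds was counted on some computed cases of the class; for further cases it may hold less often.

This step's reaction energy is better taken from ωB97M-V/def2-TZVP, which on the same geometries gives -45.7 kcal/mol.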